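`O=[N+]([O-])c1cccc(-c2cc[n:4][c:2]([N:7]=[N+:9]=[N-:3])c2)c1`

An azide group sits on C2 of a pyridine ring, and the ring nitrogen N4 stands next to C2: `O=[N+]([O-])c1cccc(-c2cc[n:4][c:2]([N:7]=[N+:9]=[N-:3])c2)c1>>O=[N+]([O-])c1cccc(-c2cc[n:4]3[n:3][n:9][n:7][c:2]3c2)c1`. As drawn, from left to right, this step is an azide-tetrazole ring closure.

What is attached to the two ring atoms in question? C2 bears the azide group through N7, and its other ring neighbour besides N4 is a carbon bearing hydrogen. N4 carries no substituent, and its other ring neighbour is also a carbon bearing hydrogen.

How is the azide group built? It is a chain of three nitrogens. N7 is bonded to C2, N9 stands in the middle with a formal positive charge, and N3 is the end atom with a formal negative charge.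

What else does the molecule carry? The pyridine ring has one further substituent, a phenyl ring on the carbon para to N4. One ring carbon separates that carbon from C2. The phenyl ring holds a nitro group meta to its link with the pyridine ring.

Which bonds change? N4-N3 forms, joining the end atom of the azide chain to the ring nitrogen. C2-N7 gains double-bond character.

What is new in the product? A ring of five atoms, four nitrogens and one carbon, is now fused to the pyridine ring and shares with it the bond between C2 and N4. N4 now bears N3, and the formal charges of the azide chain are gone.

Both barriers are electronic energies in the gas phase, counted from the reactant at its lowest located minimum, on geometries from B3LYP-D3(BJ)/def2-SVP.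

This step's barrier is 23.8 kcal/mol at M06-2X/def2-TZVP and 20.2 kcal/mol at ωB97M-V/def2-TZVP: it moves by -3.6 kcal/mol.

The median move among 430 steps of its class computed alike is -3.4 kcal/mol; between -3.6 kcal/mol and -2.9 kcal/mol fall eight of ten moves: this step lies at the lower edge of that span.

The class's median added to the barrier at M06-2X/def2-TZVP estimates the barrier at ωB97M-V/def2-TZVP for a next step computed alike, 0.5 kcal/mol being the allowance: of the steps counted, eight of ten or more bear that out.

Left as it stands, this step's 23.8 kcal/mol at M06-2X/def2-TZVP lies 3.6 kcal/mol from its barrier at ωB97M-V/def2-TZVP; the sum comes to 20.4 kcal/mol with the median, 0.2 kcal/mol away: within the allowance.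

This step is one of the 430 steps counted.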